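Looking at the two structures on the board, the forecaster thought of a ring closure across a double bond in one go. Let us draw what it saw before we follow it further. We have `CS(=O)(=O)[C:5]([CH:6]=[CH2:1])=[CH2:3].O=C1OC[CH:9]=[CH:8]1>>CS(=O)(=O)[C:5]1=[CH:6][CH2:1][C@@H:9]2COC(=O)[C@@H:8]2[CH2:3]1`, and partner A is `[CH2:1]=[CH:6][C:5](=[CH2:3])S(C)(=O)=O`, which bears C1, C3, C5 and C6, and partner B is `O=C1[CH:8]=[CH:9]CO1`, which bears C8 and C9. Partner A is a chain of four carbons, C1, C6, C5 and C3, drawn with two double bonds, and the methylsulfonyl group stands on C5. Partner B is a five-membered lactone ring, and its ring double bond joins C9 and C8; C8 is the carbon next to the carbonyl group, C9 the one next to the ring methylene. Two new bonds are needed: C1-C9 forms and C3-C8 forms. The reacting atoms make a ring of six at the saddle point, and the approach is endo.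

Now the reasoning toward the barrier. The forecaster reasoned that the sulfonyl group pulls electron density out of the four-carbon chain, and that the ester carbonyl does likewise to the lactone double bond. It thought that neither molecule would be a strong donor, so the frontier-orbital gap should be wide. On those grounds the forecaster expected a barrier above the usual range for ring closures of this kind.

Then the lengths. The forecaster assumed that the occupied orbital of the chain and the empty orbital of the lactone would still carry the main interaction. It reasoned that the empty orbital would be concentrated on C9, and that C1 should be the more nucleophilic terminus of the chain. The bond between those two atoms was therefore expected to be the shorter one, while the bond from the terminus next to the sulfonyl-bearing carbon to C8 should stay longer.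

Finally the look of the saddle point. The forecaster pictured new bonds still long but a chain that would already be bending toward the product ring. It judged that the saddle point would be central.

So much for what the structures suggest; now we go through the computed saddle point bond by bond. We start with the geometry. The optimised structure has C1-C9 at 2.17 Å at the transition state. On this contact, the forecast of 2.18 Å for C1-C9 is 0.01 Å longer than the calculated value and counts as a hit. At the other end of the chain we find C3-C8 at 2.36 Å. The forecast of 2.42 Å for C3-C8 is 0.06 Å longer than the calculated value and counts as a hit. For scale, we write beside them C1-C9 at 1.55 Å at the product end of the path and C3-C8 at 1.53 Å.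

Next question on the board: how high is the saddle point? One convention beforehand: barriers are counted from the separated molecules; unless something else is named they are given in electronic energy, in the gas phase, at ωB97M-V/def2-TZVP//B3LYP-D3(BJ)/def2-SVP. The climb comes out as a barrier in electronic energy above the separated molecules at ωB97M-V/def2-TZVP//B3LYP-D3(BJ)/def2-SVP in the gas phase that comes to 16.7 kcal/mol. Concerning that height, the blind forecast of 24.0 kcal/mol for the barrier in electronic energy above the separated molecules at ωB97M-V/def2-TZVP//B3LYP-D3(BJ)/def2-SVP in the gas phase lies 7.3 kcal/mol over the calculated value. While we are with the orbitals, the gap from the HOMO of partner A to the LUMO of partner B at B3LYP-D3(BJ)/def2-SVP, 5.9 eV, and the gap from the HOMO of partner B to the LUMO of partner A at B3LYP-D3(BJ)/def2-SVP, 5.8 eV, are about the same.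

What remains is how far the electrons have moved by the time we reach the top. A word on terms: by bond order is meant the Wiberg bond order in the IAO basis, by charge the IAO charge, at B3LYP-D3(BJ)/def2-SVP. For the two new bonds we read a C1-C9 bond order of 0.39 at the transition state and a C3-C8 bond order of 0.28. Within the chain and the lactone double bond there are a C1-C6 bond order of 1.49, a C5-C3 bond order of 1.53 and a C9-C8 bond order of 1.46, and between the two inner carbons of the chain stands a C6-C5 bond order of 1.34. Expressed as progress, the two forming bonds have made 34% of their change in bond order on average. As to where the saddle point lies along the path, the blind forecast that the transition state would be central does not hold: this is an early transition state.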